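Begin with the drawn structures and take nothing beyond them. In `C/[CH:9]=[CH:4]/[CH2:2][CH2:7]/[CH:1]=[CH:8]/c1ccoc1` a chain holds two double bonds, C9-C4 and C1-C8, and the two methylene carbons C2 and C7 lie between them. C9 bears a methyl group. C8 bears a furan ring, attached through a ring carbon that is not next to the oxygen. The product is `C[C@@H:9]([CH:4]=[CH2:2])[C@@H:8](c1ccoc1)[CH:1]=[CH2:7]`. Setting the two side by side, C9-C8 forms and C2-C7 breaks. C9-C4 drops to a single bond, and so does C1-C8; C4-C2 rises to a double bond, and so does C7-C1. C9 and C8 both become stereocentres, each keeping its own group. At the saddle point the reacting atoms form a ring of six atoms, in the chair shape. That saddle point and the minima on both sides were optimised at B3LYP-D3(BJ)/def2-SVP; every other level is a single point on those structures.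

What has to be fixed before any energy is worth hearing? The convention: energies are given in electronic energy at B3LYP-D3(BJ)/def2-SVP in the gas phase, unless something else is named, and a barrier is counted from the reactant at its lowest located minimum.

How high is the barrier at each of the three levels? According to the calculation, keeping the structures of the saddle point and of the minima on both sides as B3LYP-D3(BJ)/def2-SVP gave them, the barrier in electronic energy above the reactant at its lowest located minimum in the gas phase is 34.4 kcal/mol at B3LYP-D3(BJ)/def2-SVP, 40.3 kcal/mol at B3LYP/def2-SVP and 37.1 kcal/mol at PBE0-D3(BJ)/def2-SVP.

Where does the product lie against the reactant? At the level of the geometry the computation returns an 8.5 kcal/mol reaction energy in electronic energy between the separate, relaxed molecules of the two sides at B3LYP-D3(BJ)/def2-SVP in the gas phase. With the same structures kept, the next level yields an 11.9 kcal/mol reaction energy in electronic energy between the separate, relaxed molecules of the two sides at B3LYP/def2-SVP//B3LYP-D3(BJ)/def2-SVP in the gas phase. The third level has an 8.8 kcal/mol reaction energy in electronic energy between the separate, relaxed molecules of the two sides at PBE0-D3(BJ)/def2-SVP//B3LYP-D3(BJ)/def2-SVP in the gas phase.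

Which way, and by how much, does each change of level shift the barrier? For this one saddle point, in electronic energy in the gas phase, the change from B3LYP-D3(BJ)/def2-SVP to B3LYP/def2-SVP//B3LYP-D3(BJ)/def2-SVP raises the barrier, counted from the reactant at its lowest located minimum, by 6.0 kcal/mol. For the remaining level, in electronic energy in the gas phase, the change from B3LYP-D3(BJ)/def2-SVP to PBE0-D3(BJ)/def2-SVP//B3LYP-D3(BJ)/def2-SVP raises the barrier, counted from the reactant at its lowest located minimum, by 2.7 kcal/mol.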